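As drawn, the reaction joins an aryl azide to a cis alkene: `Fc1cccc([N:1]=[N+:5]=[N-:3])c1.C/[CH:9]=[CH:7]\OC(F)(F)F>>C[C@@H:9]1[N:3]=[N:5][N:1](c2cccc(F)c2)[C@@H:7]1OC(F)(F)F`. The azide, `[N-:3]=[N+:5]=[N:1]c1cccc(F)c1`, is common to both members of this pair, and it enters through its two end nitrogens: N1 on the aryl ring and N3 at the free end, with N5 between them. Each alkene carries a methyl group on C9. The one change sits on C7, an atom at which a new bond forms. In the trifluoromethoxy member, `C/[CH:9]=[CH:7]\OC(F)(F)F`, an oxygen stands directly on C7. In the cyanomethyl member, `C/[CH:9]=[CH:7]\CC#N`, a methylene carbon stands there and bears the cyano group. Two bonds form, N1-C7 and N3-C9, and close a five-membered ring, while C7-C9 and N1-N5 each drop to a single bond.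

The forecaster judged the cyanomethyl alkene to be a plain alkene with nothing to activate it toward the azide. It reasoned that the trifluoromethyl group would weaken the lone-pair donation of the oxygen on C7 without removing it. That remaining donation was expected to polarize the alkene and raise its occupied pi level. The forecaster expected the trifluoromethoxy member to have the lower barrier, with a definite gap to the other member.

The setting, unless another is named: electronic energy, ωB97M-V/def2-TZVP//B3LYP-D3(BJ)/def2-SVP, the gas phase, with a barrier measured from the separated molecules. On the order of the two barriers, the blind forecast that the trifluoromethoxy member would have the lower barrier does not hold: the barrier in electronic energy above the separated molecules at ωB97M-V/def2-TZVP//B3LYP-D3(BJ)/def2-SVP in the gas phase for the trifluoromethoxy member, 21.1 kcal/mol, is higher than that for the cyanomethyl member, 19.1 kcal/mol. The blind forecast of 2.0 kcal/mol for the gap by which the trifluoromethoxy member would lie below the other, both barriers taken in electronic energy above the separated molecules at ωB97M-V/def2-TZVP//B3LYP-D3(BJ)/def2-SVP in the gas phase, came out 4.0 kcal/mol too large. As a difference between the members, the barrier in electronic energy above the separated molecules at ωB97M-V/def2-TZVP//B3LYP-D3(BJ)/def2-SVP in the gas phase of the trifluoromethoxy member lies 2.0 kcal/mol above that of the cyanomethyl member.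

At the transition state the reacting atoms form a ring of five atoms in both members. By bond order is meant the Wiberg bond order in the IAO basis, by charge the IAO charge, at B3LYP-D3(BJ)/def2-SVP. The transition state is early in both members. The change sits on C7, and the bond to ask about is N1-C7, with its partner N3-C9 beside it. N3-C9 at the transition state of the trifluoromethoxy member, 2.06 Å, is shorter than N1-C7, 2.19 Å. For the other member, N3-C9 at the transition state of the cyanomethyl member, 2.08 Å, is shorter than N1-C7, 2.18 Å. Set side by side, the two members are about the same in the N1-C7 distance, the N3-C9 distance, the charge on N1, the charge on N3 and the charge on C9, all at the transition state. What differs is the atom that carries the change: the charge on C7 at the transition state of the trifluoromethoxy member, 0.06 e, is more positive than that at the transition state of the cyanomethyl member, -0.10 e.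

Where the step ends, the reaction energy in electronic energy between the separate, relaxed molecules of the two sides at ωB97M-V/def2-TZVP//B3LYP-D3(BJ)/def2-SVP in the gas phase for the trifluoromethoxy member, -33.3 kcal/mol, is lower than that for the cyanomethyl member, -32.2 kcal/mol. The method used for the geometries also has its own pair of barriers: the barrier in electronic energy above the separated molecules at B3LYP-D3(BJ)/def2-SVP in the gas phase for the cyanomethyl member, 12.3 kcal/mol, is lower than that for the trifluoromethoxy member, 14.6 kcal/mol.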